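`[C-:4]#[O+:9].C=[C:8]=[CH:5]C[C:1](C)=[CH2:6]`

I start with the bonds. Three have to form: C6-C4, C1-C5 and C4-C8. Nothing is drawn as broken. The whole change is written as `[C-:4]#[O+:9].C=[C:8]=[CH:5]C[C:1](C)=[CH2:6]>>C=[C:8]1[C:4](=[O:9])[CH2:6][C:1]2(C)C[CH:5]12`.

I name the players. One partner is carbon monoxide, `[C-:4]#[O+:9]`. The other is `C=[C:8]=[CH:5]C[C:1](C)=[CH2:6]`, a chain with an allene at one end and a methyl-bearing alkene at the other, joined through one methylene group. The product is `C=[C:8]1[C:4](=[O:9])[CH2:6][C:1]2(C)C[CH:5]12`.

Now I walk around the labels. C4 is the carbon of carbon monoxide, and it carries O9. C8 is the central carbon of the allene. C5 is the inner allene carbon, the one attached to the linking methylene. C1 is the alkene carbon that bears the methyl group. C6 is the terminal methylene of that alkene.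

I count the rings in the product. C8, C4, C6, C1 and C5 make a ring of five atoms. C1, C5 and the linking methylene make a ring of three atoms. The two rings share one edge, so the product is bicyclic. The outer methylene of the allene stays double-bonded to C8 and ends up outside the ring.

What happens to the old multiple bonds? C1-C6 drops to a single bond. C5-C8 drops to a single bond. C4 ends as the carbon of a ketone, with O9 still on it.

The reacting atoms in the transition state form a ring of five atoms. I commit to that picture and ask my questions. Does the path run through one stage or several? Where on it does the transition state lie? Which new bond has come how far there? How high is the climb?

I need conventions before any number. For the bonds, the bond orders are of Wiberg's kind, in the IAO basis. For the rest, energies are given in electronic energy at B3LYP-D3(BJ)/def2-SVP in the gas phase, unless something else is named, and a barrier is counted from the complex of the two partners.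

The shape of the path comes next, and the calculation gives that the path has a single stage. On the location of the top, the calculation finds that the transition state comes at 39% of the stretch of the path in which the bonds change. By the calculated bond changes, judged by how far the bond changes have come, the transition state is early. For two of the new bonds a ranking at the top can be given: C4-C8 is further along than C1-C5 at the transition state.

Now the height. For the climb the calculation gives a barrier of 29.3 kcal/mol in electronic energy above the complex of the two partners at B3LYP-D3(BJ)/def2-SVP in the gas phase. Beside it stands a second estimate on the same geometry, a barrier of 38.2 kcal/mol in electronic energy above the complex of the two partners at ωB97M-V/def2-TZVP//B3LYP-D3(BJ)/def2-SVP in the gas phase.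

I step past the top and look at the three contacts around C4, C8, C6, C1 and C5. According to the calculation, 51% into the stretch of the path in which the bonds change, the electronic energy at B3LYP-D3(BJ)/def2-SVP in the gas phase stands at 25.9 kcal/mol above the complex of the two partners; C6-C4 is 2.04 Å long (bond order 0.49), C1-C5 is 2.18 Å long (0.36), C4-C8 is 1.75 Å long (0.69).

What remains to check is the product end. There I look at the same three bonds, and at where the energy stands relative to the start. By the calculation, 99% into that stretch the energy stands at -16.2 kcal/mol; C6-C4 is 1.54 Å long (bond order 0.94), C1-C5 is 1.67 Å long (0.84), C4-C8 is 1.52 Å long (0.94).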